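In `C=C[C:6]#[N+:8][O-:4].C/[N:3]=[CH:2]/CC(F)(F)F>>C=C[C:6]1=[N:8][O:4][C@@H:2](CC(F)(F)F)[N:3]1C` the bonds to be made are C6-N3 and O4-C2, and no bond has to be broken outright. As drawn, from left to right, this step is a 1,3-dipolar cycloaddition of a nitrile oxide to an imine.

The nitrile oxide, `C=C[C:6]#[N+:8][O-:4]`, offers a chain of three atoms, with C6 at one end, N8 in the middle and O4 at the other end. C6 carries a vinyl group and is joined to N8 by a triple bond. N8 bears the formal positive charge. O4 is bonded to N8 alone and bears the formal negative charge. The double bond of the vinyl group stands unchanged on both sides of the arrow.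

The imine, `C/[N:3]=[CH:2]/CC(F)(F)F`, brings N3 and C2, joined by a double bond. N3 carries a methyl group. C2 carries one hydrogen and a methylene carbon, and that methylene carbon carries the trifluoromethyl group, one carbon removed from C2.

The labels fix the pairing: the carbon end of the nitrile oxide goes to the nitrogen of the imine, and its oxygen end goes to the carbon of the imine. The product holds a new five-membered ring of C6, N8, O4, C2 and N3. In that ring C6-N8 is a double bond and N3-C2 drops to a single bond, while N8-O4 is drawn single on both sides of the arrow. C6 now bears the vinyl group and N3, with the methyl group on it, has three single bonds. C2 is a stereocentre bearing O4, N3, its hydrogen and the side chain, and the formal charges are gone.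

On geometries from B3LYP-D3(BJ)/def2-SVP throughout: electronic energies in the gas phase, with barriers from the separated molecules. From B3LYP/def2-SVP to B3LYP-D3(BJ)/def2-SVP this step's barrier goes from 12.6 kcal/mol to 4.6 kcal/mol: by -8.0 kcal/mol. The class's own record, 57 steps computed alike: a median move of -7.9 kcal/mol, eight of ten from -9.2 kcal/mol to -5.7 kcal/mol: this step lies inside that span. A next step of this class computed alike: its barrier at B3LYP/def2-SVP plus the class's median, give or take 2.2 kcal/mol, is what to expect at B3LYP-D3(BJ)/def2-SVP: it held in eight of ten or more of these steps. On this step itself 12.6 kcal/mol with the median added gives 4.7 kcal/mol, 0.1 kcal/mol from the 4.6 kcal/mol at B3LYP-D3(BJ)/def2-SVP: within that allowance; with nothing added the two barriers lie 8.0 kcal/mol apart; this step is itself among the 57 steps counted.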